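Start with what sits where. The three-atom chain `FC(F)(F)[C:8]#[N+:9][O-:3]` runs C8, N9, O3: the trifluoromethyl group hangs on the carbon end C8, and the oxygen end O3 carries nothing. The partner is `C[C:7](C)=[CH:1]C=O`. Its double bond joins C7, which carries two methyl groups, to C1, which carries one hydrogen and the formyl group. The two ends of the chain have to add across that double bond, and a ring of five atoms closes. That can go two ways.

One way: `FC(F)(F)[C:8]#[N+:9][O-:3].C[C:7](C)=[CH:1]C=O>>C[C:7]1(C)[O:3][N:9]=[C:8](C(F)(F)F)[C@@H:1]1C=O`. Here C8-C1 and O3-C7 form. C1 lands on the carbon end of the chain: this is the formyl-bearing carbon at carbon path. In `C[C:7]1(C)[O:3][N:9]=[C:8](C(F)(F)F)[C@@H:1]1C=O` O3 sits on the carbon with the two methyl groups. The other way: `FC(F)(F)[C:8]#[N+:9][O-:3].C[C:7](C)=[CH:1]C=O>>C[C:7]1(C)[C:8](C(F)(F)F)=[N:9][O:3][C@H:1]1C=O`. Here C8-C7 and O3-C1 form. C1 lands on the oxygen end: this is the formyl-bearing carbon at oxygen path. In `C[C:7]1(C)[C:8](C(F)(F)F)=[N:9][O:3][C@H:1]1C=O` the two methyl groups stand on the ring carbon next to C8. On either path the C1-C7 double bond drops to a single bond, and the C8-N9 triple bond drops to a double bond.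

In the forecaster's view, two effects should pull apart here. The forecaster reasoned that the trifluoromethyl group would make C8 strongly electrophilic. It reasoned, mistakenly, that the two methyl groups would make C7 the carbon with electrons to give (C7, the β carbon of an enal, is in fact the electrophilic end), and that this would favour C8-C7. It thought that a bond from C8 to C7 would force the trifluoromethyl group into tight contact with the two methyl groups. The forecaster argued that the small oxygen O3 would tolerate a bond to C7 far better. The forecaster thought that the formyl group would leave C1 a reasonable partner for C8. The forecaster judged that the contact penalty would outweigh the supposed electronic preference. The forecaster expected that the formyl-bearing carbon at carbon path would have the lower barrier. It guessed a value for the gap between the two barriers as well.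

Now the saddle points. In both transition states the formyl group is s-cis to the reacting C1-C7 double bond, and in each the reacting atoms form a ring of five atoms. Bond orders are Wiberg bond orders in the IAO basis, at B3LYP-D3(BJ)/def2-SVP. One saddle point has lengths of 2.24 Å for C8-C1 and 2.39 Å for O3-C7 at the transition state of the formyl-bearing carbon at carbon path. C8-C1 has made 27% of its change in bond order, and O3-C7 has made 22% of its change in bond order. The other has lengths of 2.16 Å for C8-C7 and 2.41 Å for O3-C1 at the transition state of the formyl-bearing carbon at oxygen path. C8-C7 has made 34% of its change in bond order, and O3-C1 has made 20% of its change in bond order. The transition state is early in both paths.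

Now the energies. The level is ωB97M-V/def2-TZVP//B3LYP-D3(BJ)/def2-SVP in the gas phase and the energies are given in electronic energy, unless something else is named; a barrier is counted from the separated molecules. Next, the barriers of the two paths. The blind forecast that the formyl-bearing carbon at carbon path would have the lower barrier holds: the barrier in electronic energy above the separated molecules at ωB97M-V/def2-TZVP//B3LYP-D3(BJ)/def2-SVP in the gas phase on the formyl-bearing carbon at oxygen path, 13.8 kcal/mol, is higher than that on the formyl-bearing carbon at carbon path, 11.1 kcal/mol. Setting the two side by side, the barrier in electronic energy above the separated molecules at ωB97M-V/def2-TZVP//B3LYP-D3(BJ)/def2-SVP in the gas phase of the formyl-bearing carbon at carbon path lies 2.7 kcal/mol below that of the formyl-bearing carbon at oxygen path. The formyl-bearing carbon at carbon path is favoured over the formyl-bearing carbon at oxygen path, of the paths computed. As for the size of that gap, the blind forecast of 3.0 kcal/mol for the gap by which the formyl-bearing carbon at carbon path would lie below the other, both barriers taken in electronic energy above the separated molecules at ωB97M-V/def2-TZVP//B3LYP-D3(BJ)/def2-SVP in the gas phase, came out 0.3 kcal/mol too large, which counts as a hit. For the relaxed products, the reaction energy in electronic energy between the separate, relaxed molecules of the two sides at ωB97M-V/def2-TZVP//B3LYP-D3(BJ)/def2-SVP in the gas phase on the formyl-bearing carbon at carbon path, -54.1 kcal/mol, is lower than that on the formyl-bearing carbon at oxygen path, -50.7 kcal/mol. And for the same pair of barriers once more, the barrier in electronic energy above the separated molecules at B3LYP-D3(BJ)/def2-SVP in the gas phase on the formyl-bearing carbon at oxygen path, 8.3 kcal/mol, is higher than that on the formyl-bearing carbon at carbon path, 6.9 kcal/mol.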